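`O[CH:3]=[O:6].O1[CH2:7][CH:5]1[CH3:9]`

Which bonds have to be made and broken among C3, O6, C7, C5, C9 and H9 is read from the drawn reaction `O[CH:3]=[O:6].O1[CH2:7][CH:5]1[CH3:9]>>O[CH:3]([OH:6])[CH2:7]O[CH:5]=[CH2:9]`. This step is classed by the bonds that change in it: a carbon-carbon bond forms, a hydrogen-oxygen bond forms, a carbon-carbon bond breaks, a carbon-hydrogen bond breaks, a carbon-carbon single bond becomes a double bond and a carbon-oxygen double bond becomes a single bond; the other members are steps that start from two molecules, taken from a public data set and computed anew, that share this pattern. For the class it counts which bonds change and which of them share an atom, nothing else in the molecules; no member has more than 10 non-hydrogen atoms. One partner is formic acid: C3 carries one hydrogen, a hydroxyl group and the carbonyl oxygen O6. The other is methyloxirane, whose three-membered ring holds an oxygen, the methylene carbon C7 and the methine carbon C5. C5 bears one hydrogen and the methyl carbon C9, and H9 is one of the three hydrogens of that methyl group. C7-C5 breaks, and the ring opens between its two carbons. C3-C7 forms, a new carbon-carbon bond between the acid carbon and the methylene carbon. C9-H9 breaks and O6-H9 forms, which places H9 on O6. C3-O6 drops to a single bond, and C5-C9 rises to a double bond. At the saddle point the reacting atoms C3, O6, H9, C9, C5 and C7 form a ring of six atoms. The product, `[CH2:9]=[CH:5]O[CH2:7][CH:3](O)[OH:6]`, is a vinyl ether: the former ring oxygen links C7 to the vinyl carbon C5, and C3 now bears two hydroxyl groups, one hydrogen and C7. The geometries come from B3LYP-D3(BJ)/def2-SVP; the barriers, electronic energies in the gas phase, count from the separated molecules. From B3LYP/def2-SVP to B3LYP-D3(BJ)/def2-SVP this step's barrier goes from 67.0 kcal/mol to 62.1 kcal/mol: by -4.9 kcal/mol. For that change the class's median is -7.3 kcal/mol over 48 steps computed alike; eight of ten lie between -8.4 kcal/mol and -6.2 kcal/mol; this step lies over the upper end of that span. Take the barrier at B3LYP/def2-SVP of a next step computed alike and add the median of its class; the barrier at B3LYP-D3(BJ)/def2-SVP should lie within 1.1 kcal/mol of that: in the class itself that held for eight of ten or more of the steps. If nothing is added, this step's barrier at B3LYP/def2-SVP is 4.9 kcal/mol off the one at B3LYP-D3(BJ)/def2-SVP; with the median added the sum reads 59.7 kcal/mol and misses by 2.4 kcal/mol: outside the allowance. The 48 steps counted include this step.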